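The step `[CH3:3][OH:1].N#Cc1ccc(C[CH:4]=[O:2])cc1>>[CH2:3]=[O:1].N#Cc1ccc(C[CH2:4][OH:2])cc1` requires H3-C4 and H1-O2 to form and H3-C3 and O1-H1 to break. As drawn, from left to right, this step is an uncatalysed transfer of two hydrogens from an alcohol to a carbonyl group. Read from left to right, the alcohol `[CH3:3][OH:1]` gives up H3 from C3 and H1 from O1, and both hydrogens pass to the carbonyl group of `N#Cc1ccc(C[CH:4]=[O:2])cc1`: H3 goes to C4, and H1 goes to O2. C3-O1 rises to a double bond. C4-O2 drops to a single bond. C4 is linked through a methylene group to a benzene ring that bears a cyano group, and ring and cyano group are drawn alike on both sides.

How high is the saddle point between these two ends? From which starting point is that height counted? What happens to the number when the level of theory or the medium is changed?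

The level is ωB97M-V/def2-TZVP//B3LYP-D3(BJ)/def2-SVP in the gas phase and the energies are given in electronic energy, unless something else is named; a barrier is counted from the separated molecules. The calculation assigns the step a barrier in electronic energy above the separated molecules at ωB97M-V/def2-TZVP//B3LYP-D3(BJ)/def2-SVP in the gas phase that comes to 29.3 kcal/mol. The two molecules also meet in a complex, the minimum at the reactant end of the path, and this minimum is a starting point of its own. Seen from that minimum, the same saddle point carries a barrier in electronic energy above the complex of the two partners at ωB97M-V/def2-TZVP//B3LYP-D3(BJ)/def2-SVP in the gas phase that comes to 36.7 kcal/mol. How far apart do the two zeros lie on the level that produced the geometries? Counted from the complex of the two partners the barrier in electronic energy at B3LYP-D3(BJ)/def2-SVP in the gas phase is 10.8 kcal/mol higher than counted from the separated molecules. Keep basis-set superposition in mind: with a double-zeta basis, partners that sit close use each other's basis functions, so the complex and the saddle point both come out a few kcal/mol too low relative to the separated molecules.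

The next thing to vary is the level of theory, with the structures held fixed. On the geometries optimised at B3LYP-D3(BJ)/def2-SVP, the saddle point's and those of the minima on both sides, the barrier in electronic energy above the separated molecules in the gas phase comes to 19.7 kcal/mol at B3LYP-D3(BJ)/def2-SVP, 26.5 kcal/mol at M06-2X/6-31G(d), 28.4 kcal/mol at ωB97X-D/6-311+G(d,p), 23.7 kcal/mol at ωB97X-D/def2-SVP and 29.3 kcal/mol at ωB97M-V/def2-TZVP. Set against the level that produced the geometries, going from B3LYP-D3(BJ)/def2-SVP to M06-2X/6-31G(d)//B3LYP-D3(BJ)/def2-SVP, in electronic energy in the gas phase, raises the barrier, counted from the separated molecules, by 6.8 kcal/mol. In the same comparison, going from B3LYP-D3(BJ)/def2-SVP to ωB97X-D/def2-SVP//B3LYP-D3(BJ)/def2-SVP, in electronic energy in the gas phase, raises the barrier, counted from the separated molecules, by 4.0 kcal/mol, and going from B3LYP-D3(BJ)/def2-SVP to ωB97X-D/6-311+G(d,p)//B3LYP-D3(BJ)/def2-SVP, in electronic energy in the gas phase, raises the barrier, counted from the separated molecules, by 8.7 kcal/mol.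

The medium comes last, with two continuum models for each of two solvents. Going from the gas phase to a conductor-like polarizable continuum model of acetonitrile at B3LYP-D3(BJ)/def2-SVP, in electronic energy, raises the barrier, counted from the separated molecules, by 3.0 kcal/mol, and going from the gas phase to the SMD (solvation model based on density) continuum model of acetonitrile at B3LYP-D3(BJ)/def2-SVP, in electronic energy, raises the barrier, counted from the separated molecules, by 2.1 kcal/mol. Going from the gas phase to a conductor-like polarizable continuum model of toluene at B3LYP-D3(BJ)/def2-SVP, in electronic energy, raises the barrier, counted from the separated molecules, by 1.8 kcal/mol, and going from the gas phase to the SMD (solvation model based on density) continuum model of toluene at B3LYP-D3(BJ)/def2-SVP, in electronic energy, raises the barrier, counted from the separated molecules, by 1.2 kcal/mol.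

What remains is where the step leads, to `C=O` and `N#Cc1ccc(CCO)cc1`. The path ends with a reaction energy in electronic energy between the minima at the two ends of the path at B3LYP-D3(BJ)/def2-SVP in the gas phase that comes to 2.3 kcal/mol. The step ends with a reaction energy in electronic energy between the minima at the two ends of the path at ωB97M-V/def2-TZVP//B3LYP-D3(BJ)/def2-SVP in the gas phase that comes to 2.6 kcal/mol.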